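`c1coc([C:6](c2ccco2)=[CH:7][CH2:5][N:2]=[N+:9]=[N-:3])c1`

Notes to self, starting at the reacting atoms. C6 carries two furan rings, each five-membered with one oxygen and each joined to C6 through the ring carbon next to that oxygen; C6 has no hydrogen. Its neighbour C7 has one hydrogen and links C6 to the methylene carbon C5, and C5 bears the azide through N2. The reaction as drawn: `c1coc([C:6](c2ccco2)=[CH:7][CH2:5][N:2]=[N+:9]=[N-:3])c1>>c1coc([C:6](c2ccco2)([N:3]=[N+:9]=[N-:2])[CH:7]=[CH2:5])c1`. As drawn, from left to right, this step is a [3,3]-sigmatropic shift of an allylic azide (Winstein rearrangement).

Reactant first. The double bond of the carbon chain lies between C6 and C7, with both furan rings on its C6 end. The azide chain runs N2, N9, N3, drawn with double bonds along its length, a formal positive charge on the middle atom N9 and a formal negative charge on the end atom N3. Reactant and product are isomers. Across the three-carbon unit, N3-C6 forms and N2-C5 breaks, so the azide changes its point of attachment from C5 to C6, and it is bonded through the other end of the nitrogen chain. C5-C7 rises to a double bond. C7-C6 drops to a single bond. New in the product are a vinyl group made of C7 and C5, with C5 as its methylene end, a carbon C6 that bears N3 beside its two furan rings and C7, and a formal negative charge on N2, which is the free end of the chain.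

Both barriers are electronic energies in the gas phase, counted from the reactant at its lowest located minimum, on geometries from B3LYP-D3(BJ)/def2-SVP. 27.2 kcal/mol at B3LYP-D3(BJ)/def2-SVP, 31.8 kcal/mol at ωB97M-V/def2-TZVP: this step's barrier moves by +4.6 kcal/mol between the two. The 71 steps of its class computed alike show +2.5 kcal/mol in the median for that change, eight of ten between +2.1 kcal/mol and +3.3 kcal/mol: this step lies over the upper end of that span. The barrier at ωB97M-V/def2-TZVP of a next step computed alike is estimated by its barrier at B3LYP-D3(BJ)/def2-SVP with the class's median added, give or take 0.8 kcal/mol: in the class itself that held for eight of ten or more of the steps. Taken as it is, this step's barrier at B3LYP-D3(BJ)/def2-SVP misses the one at ωB97M-V/def2-TZVP by 4.6 kcal/mol; with the median added the sum reads 29.7 kcal/mol and misses by 2.1 kcal/mol: outside the allowance. This step is one of the 71 steps counted.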